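The bonds to be made and broken are read from the labelled reaction `O=c1o[cH:9][cH:7][cH:8][cH:6]1.CO/[CH:1]=[CH:2]/[N+](=O)[O-]>>CO[C@@H:1]1[C@@H:9]2OC(=O)[C@@H:6]([CH:8]=[CH:7]2)[C@H:2]1[N+](=O)[O-]`.

The step drawn here, read from left to right, is a Diels-Alder reaction of a 2-pyrone with an alkene.

Two molecules stand on the left. The pyrone is a six-membered ring of five carbons and one oxygen: its carbonyl carbon is bonded to the ring oxygen and to C6, and the chain C6, C8, C7, C9 leads back to the ring oxygen at C9. Drawn with localised bonds, this ring has its double bonds at C6-C8 and C7-C9. The alkene has a double bond at C2-C1, with a methoxy group on C1 and a nitro group on C2. One bicyclic lactone stands on the right. C6-C2 is a new bond, joining the ring carbon next to the carbonyl carbon to the carbon with the nitro group. C9-C1 is a new bond, joining the ring carbon next to the ring oxygen to the carbon with the methoxy group. No atom pair bonded on the left stands apart on the right. C6-C8 drops to a single bond, C7-C9 drops to a single bond, C2-C1 drops to a single bond, and C8-C7 rises to a double bond. C6 and C9 are the bridgeheads of the product, linked by three bridges of two atoms each: the ring oxygen with the carbonyl carbon, C7 with C8, and C1 with C2. Each of C1, C2, C6 and C9 carries one hydrogen in the product and is drawn with a defined configuration.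

All energies are electronic energies in the gas phase; each reaction energy is taken between the separate, relaxed molecules of the two sides; the geometries come from B3LYP-D3(BJ)/def2-SVP and stay the same at both levels. The reaction energy of this step is -9.2 kcal/mol at B3LYP/def2-SVP, -18.5 kcal/mol at B3LYP-D3(BJ)/def2-SVP, a shift of -9.3 kcal/mol. In this class, with 317 steps counted, the median shift is -10.4 kcal/mol and eight of ten fall between -12.2 kcal/mol and -8.8 kcal/mol; this step, one of those counted, lies inside that span. For a further step of this class, the reaction energy at B3LYP-D3(BJ)/def2-SVP is estimated as the one at B3LYP/def2-SVP less 10.4 kcal/mol, give or take 1.8 kcal/mol (how far the span above reaches from its median); it is the shift's spread that the margin measures: how near either level comes to the true value is another matter. Worked on this step, -9.2 kcal/mol less 10.4 kcal/mol makes -19.6 kcal/mol; the value computed at B3LYP-D3(BJ)/def2-SVP is -18.5 kcal/mol, 1.1 kcal/mol away, inside the margin.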